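In `[CH2:3]=[S+:9][O-:1]`, sulfur S9 carries the formal positive charge and stands between two atoms: the methylene carbon C3, joined to it by a double bond, and oxygen O1, which carries the formal negative charge. In `C[C:4]#[CH:6]`, the methyl group sits on C4, while C6 is the terminal carbon and bears a hydrogen. The product `C[C:4]1=[CH:6][O:1][S:9][CH2:3]1` contains a five-membered ring of C4, C6, O1, S9 and C3, with the methyl group still on C4. Two bonds form, C3-C4 and O1-C6. C3-S9 drops to a single bond, and C4-C6 drops to a double bond. At the transition state, the reacting atoms form a ring of five atoms. How high does this saddle point lie above the two molecules? And which number does the word barrier stand for once the kind of energy, the level and the medium are varied?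

What follows is electronic energy at ωB97M-V/def2-TZVP on geometries from B3LYP-D3(BJ)/def2-SVP in the gas phase wherever nothing else is named, with each barrier counted from the separated molecules. On that convention, the calculation places the step at a barrier in electronic energy above the separated molecules at ωB97M-V/def2-TZVP//B3LYP-D3(BJ)/def2-SVP in the gas phase that comes to 24.6 kcal/mol. Zero-point energy is the next term to include, and the step then shows a barrier in electronic energy with zero-point energy above the separated molecules at ωB97M-V/def2-TZVP//B3LYP-D3(BJ)/def2-SVP in the gas phase that comes to 26.1 kcal/mol. For comparison, going from electronic energy to electronic energy with zero-point energy at B3LYP-D3(BJ)/def2-SVP in the gas phase raises the barrier, counted from the separated molecules, by 1.6 kcal/mol. The enthalpy of activation is the enthalpy difference between the transition state and the reactants, which combines the electronic difference with the zero-point and thermal terms. This quantity appears here as a barrier in enthalpy above the separated molecules at ωB97M-V/def2-TZVP//B3LYP-D3(BJ)/def2-SVP in the gas phase that comes to 25.3 kcal/mol. Beside it stands a second comparison: going from electronic energy to enthalpy at B3LYP-D3(BJ)/def2-SVP in the gas phase moves the barrier, counted from the separated molecules, by 0.8 kcal/mol, which counts as about the same. The step next appears as a barrier in free energy (harmonic, 1 atm) above the separated molecules at ωB97M-V/def2-TZVP//B3LYP-D3(BJ)/def2-SVP in the gas phase that comes to 37.1 kcal/mol, and going from electronic energy to free energy (harmonic, 1 atm) at B3LYP-D3(BJ)/def2-SVP in the gas phase raises the barrier, counted from the separated molecules, by 12.5 kcal/mol. The treatment of the low modes comes next, giving a barrier in free energy (low modes after Grimme, 1 atm) above the separated molecules at ωB97M-V/def2-TZVP//B3LYP-D3(BJ)/def2-SVP in the gas phase that comes to 37.1 kcal/mol. The standard state is the remaining setting, and the harmonic treatment gives a barrier in free energy (harmonic, 1 M) above the separated molecules at ωB97M-V/def2-TZVP//B3LYP-D3(BJ)/def2-SVP in the gas phase that comes to 35.2 kcal/mol. With both settings in place, the calculation arrives at a barrier in free energy (low modes after Grimme, 1 M) above the separated molecules at ωB97M-V/def2-TZVP//B3LYP-D3(BJ)/def2-SVP in the gas phase that comes to 35.2 kcal/mol, and going from electronic energy to free energy (low modes after Grimme, 1 M) at B3LYP-D3(BJ)/def2-SVP in the gas phase raises the barrier, counted from the separated molecules, by 10.6 kcal/mol.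

What do other levels give for the same structures? On the geometries optimised at B3LYP-D3(BJ)/def2-SVP, the saddle point's and those of the minima on both sides, the barrier in electronic energy above the separated molecules in the gas phase comes to 14.4 kcal/mol at B3LYP-D3(BJ)/def2-SVP, 13.9 kcal/mol at B3LYP-D3(BJ)/6-31G(d), 19.1 kcal/mol at M06-2X/6-311+G(d,p), 17.4 kcal/mol at M06-2X/6-31G(d) and 24.6 kcal/mol at ωB97M-V/def2-TZVP. Taken one at a time, set against B3LYP-D3(BJ)/def2-SVP, B3LYP-D3(BJ)/6-31G(d)//B3LYP-D3(BJ)/def2-SVP moves the barrier, counted from the separated molecules, by 0.5 kcal/mol, which counts as about the same, both in electronic energy in the gas phase. Next, set against B3LYP-D3(BJ)/def2-SVP, M06-2X/6-31G(d)//B3LYP-D3(BJ)/def2-SVP raises the barrier, counted from the separated molecules, by 2.9 kcal/mol, both in electronic energy in the gas phase. Finally, set against B3LYP-D3(BJ)/def2-SVP, M06-2X/6-311+G(d,p)//B3LYP-D3(BJ)/def2-SVP raises the barrier, counted from the separated molecules, by 4.7 kcal/mol, both in electronic energy in the gas phase.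

Continuum solvent models close the comparison. Going from the gas phase to a conductor-like polarizable continuum model of toluene at B3LYP-D3(BJ)/def2-SVP, in electronic energy, raises the barrier, counted from the separated molecules, by 1.4 kcal/mol, and going from the gas phase to the SMD (solvation model based on density) continuum model of toluene at B3LYP-D3(BJ)/def2-SVP, in electronic energy, moves the barrier, counted from the separated molecules, by 0.5 kcal/mol, which counts as about the same. Going from the gas phase to a conductor-like polarizable continuum model of acetonitrile at B3LYP-D3(BJ)/def2-SVP, in electronic energy, raises the barrier, counted from the separated molecules, by 2.5 kcal/mol, and going from the gas phase to the SMD (solvation model based on density) continuum model of acetonitrile at B3LYP-D3(BJ)/def2-SVP, in electronic energy, raises the barrier, counted from the separated molecules, by 1.4 kcal/mol.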